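Which bonds have to be made and broken in `O=[c:4]1[o:3][n:9][c:5](-[c:8]2ccc(-c3ccco3)cc2)[o:7]1>>O=[C:4]=[O:3].c1coc(-c2cc[c:8]([N:9]=[C:5]=[O:7])cc2)c1`?

As drawn, from left to right, this step is a loss of carbon dioxide from a dioxazolone to an isocyanate (the Lossen type).

One bond is new on the product side: C8-N9 forms, and it joins the benzene carbon C8 to the nitrogen N9. Three bonds are gone: C8-C5 breaks, N9-O3 breaks and C4-O7 breaks. The left side is a single molecule, built on a five-membered ring of two carbons, two oxygens and one nitrogen. In that ring C4 is a carbonyl carbon, bonded to O3 and O7 and bearing an oxygen outside the ring, and O3 is bonded to N9. C5 stands between N9 and O7 and bears the benzene ring through C8. A furan ring, attached by the carbon next to its oxygen, stands para to C8 on that benzene ring. None of the atoms C4, C5, O3, O7, N9 or C8 carries a hydrogen.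

The right side has two molecules, and the two ring oxygens end up in different ones: O3 with C4, O7 with C5. One molecule is carbon dioxide, `O=[C:4]=[O:3]`, made of C4, O3 and the carbonyl oxygen, and in it O3-C4 rises to a double bond. The other is the isocyanate `[O:7]=[C:5]=[N:9][c:8]1ccc(-c2ccco2)cc1`, in which C8 carries the chain of N9, C5 and O7, and C5-O7 rises to a double bond.

Throughout this class one molecule becomes two; each reaction energy is the difference between the separate, relaxed molecules of the two sides: what the product side has, less what the reactant side has; a single level serves throughout, B3LYP-D3(BJ)/def2-SVP in the gas phase, for geometries and harmonic frequencies too. For this step the calculation gives a reaction energy of -40.3 kcal/mol in electronic energy and of -43.0 kcal/mol with zero-point energy: its correction is -2.7 kcal/mol. The correction is a change in zero-point energy, the energy that every vibration keeps even at absolute zero: where one molecule splits, some of its vibrations turn into translation and rotation of the two parts, which takes from the product side's zero-point energy. For the 8,144 computed steps of whatever class in which one molecule becomes two, the largest with 24 non-hydrogen atoms, the median correction is -3.8 kcal/mol, four in five from -5.0 kcal/mol to -2.4 kcal/mol; for a step whose class is not counted, that gives: electronic reaction energy less 3.8 kcal/mol, margin 1.4 kcal/mol. Narrowed to this class (256 counted steps) the median correction is -2.6 kcal/mol and four in five fall between -2.8 kcal/mol and -2.5 kcal/mol; the step told here stands inside that range. With the class known, take 2.6 kcal/mol off a further step's electronic reaction energy to get the one with zero-point energy, with a margin of 0.2 kcal/mol, that range's farthest reach from its median; such a margin covers the correction alone and says nothing of how accurate either reaction energy is. For this step the coarser estimate is -44.1 kcal/mol, the computed value -43.0 kcal/mol: 1.1 kcal/mol away, inside the coarser rule's margin of 1.4 kcal/mol. By the class's median, -40.3 kcal/mol less 2.6 kcal/mol, the estimate for this step is -42.9 kcal/mol: a gap of 0.1 kcal/mol to the computed -43.0 kcal/mol, inside the class's margin of 0.2 kcal/mol; here the class's rule comes nearer.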